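Notes on this step, starting at the reactant end with the two partners as drawn. The reaction: `CC[C:9]#[N+:5][N-:2]C.COC[N:8]=[CH2:6]>>CC[C:9]1=[N:5][N:2](C)[CH2:6][N:8]1COC`. The step drawn here, read from left to right, is a 1,3-dipolar cycloaddition of a nitrile imine to an imine.

Left partner, `CC[C:9]#[N+:5][N-:2]C`. C9 carries the ethyl group and is triple-bonded to N5, which bears the formal plus charge. N5 is singly bonded to N2, which bears the formal minus charge and the methyl group. So C9, N5 and N2 make a chain of three atoms, with C9 and N2 at its tips. The other partner, `COC[N:8]=[CH2:6]`, has a double bond between N8 and C6. C6 is a methylene end, and N8 carries the methoxymethyl group, whose ether oxygen stays out of the drawn changes.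

On the right stands `CC[C:9]1=[N:5][N:2](C)[CH2:6][N:8]1COC`, a five-membered ring that runs C9, N5, N2, C6, N8 and back to C9. Two bonds form, C9-N8 and N2-C6, and nothing drawn breaks. N8-C6 drops to a single bond. C9-N5 is drawn triple on the left and double in the ring. The ethyl group stays on C9, the methyl group on N2 and the methoxymethyl group on N8, and the ring carries no formal charges.

Three things to pin down along the path: the place of the transition state, its height, and the timing of C9-N8 and N2-C6. Conventions for these notes: barriers are counted from the complex of the two partners; unless something else is named they are given in electronic energy, in the gas phase, at B3LYP-D3(BJ)/def2-SVP. Also, the bond orders are of Wiberg's kind, in the IAO basis.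

Where does the transition state lie on the way from the reactant end to the product end? The transition state comes at 38% of the stretch of the path in which the bonds change. At that spot, look at the gap between C9 and N8 and the gap between N2 and C6. At 38% of the stretch of the path in which the bonds change the electronic energy at B3LYP-D3(BJ)/def2-SVP in the gas phase is 7.9 kcal/mol above the complex of the two partners, with C9-N8 at 2.27 Å (bond order 0.23), N2-C6 at 2.25 Å (0.27).

How far have the bond changes come there? Judged by how far the bond changes have come at the transition state, 23% on average (under 40% early, over 60% late), the transition state is early; the per cent of the stretch says where it lies on the way, which is another measure.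

And how high is the saddle point? In the calculation the step carries a barrier in electronic energy above the complex of the two partners at B3LYP-D3(BJ)/def2-SVP in the gas phase that comes to 7.9 kcal/mol. Beside it stands a barrier in electronic energy above the complex of the two partners at ωB97M-V/def2-TZVP//B3LYP-D3(BJ)/def2-SVP in the gas phase that comes to 9.3 kcal/mol.

Do C9-N8 and N2-C6 change in step, or one after the other? Along the path N2-C6 and C9-N8 change together. The path has a single stage.

The two new bonds, C9-N8 and N2-C6, get one more look at the close of the stretch in which they change. At 100% of the stretch of the path in which the bonds change the electronic energy at B3LYP-D3(BJ)/def2-SVP in the gas phase is 48.2 kcal/mol below the complex of the two partners, with C9-N8 at 1.46 Å (bond order 1.00), N2-C6 at 1.48 Å (0.97).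

The point at 100% of that stretch is not the path's end: its energy stands 7.2 kcal/mol above the minimum at the product end of the path. The calculation gives a reaction energy in electronic energy between the minima at the two ends of the path at B3LYP-D3(BJ)/def2-SVP in the gas phase that comes to -55.4 kcal/mol.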